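The bonds to be made and broken can be read from the reaction as drawn, `C/[N:2]=[C:9](\O)O[CH2:6][C:7]#N>>C[N:2]([C:7]#N)[C@:9]1(O)O[CH2:6]1`. C6-C9 forms and N2-C7 forms. C6-C7 breaks, and C9-N2 drops to a single bond.

What do the two ends look like? In the reactant, N2 carries a methyl group and a double bond to C9. C9 carries a hydroxyl group and the oxygen that leads to the methylene carbon C6, and C6 holds C7, the carbon of the cyano group. In the product, the cyano group stands on N2. C9, C6 and the oxygen between them make a three-membered ring, and the hydroxyl group remains on C9.

What shape do the reacting atoms take between these ends? At the saddle point, C6, C7, N2 and C9 form a ring of four atoms. The saddle point and the minima on both sides were optimised at B3LYP-D3(BJ)/def2-SVP in the gas phase. Each of the other levels is a single point on those structures.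

How high does the saddle point lie? Energies are given in electronic energy at B3LYP-D3(BJ)/def2-SVP in the gas phase, unless something else is named, and a barrier is counted from the minimum at the reactant end of the path. For the optimised structures, the calculation finds a barrier of 80.2 kcal/mol in electronic energy above the minimum at the reactant end of the path at B3LYP-D3(BJ)/def2-SVP in the gas phase.

What do the single points give for this same saddle point? With the basis set of the optimisation kept, the computed result is a barrier of 81.1 kcal/mol in electronic energy above the minimum at the reactant end of the path at B3LYP/def2-SVP//B3LYP-D3(BJ)/def2-SVP in the gas phase. Two further single points share one basis set and differ from each other in their functionals. The first of them yields a barrier of 86.0 kcal/mol in electronic energy above the minimum at the reactant end of the path at M06-2X/def2-TZVP//B3LYP-D3(BJ)/def2-SVP in the gas phase. The second yields a barrier of 84.4 kcal/mol in electronic energy above the minimum at the reactant end of the path at ωB97M-V/def2-TZVP//B3LYP-D3(BJ)/def2-SVP in the gas phase.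

What separates the two minima on the same path? The optimised structures come with a reaction energy in electronic energy between the minima at the two ends of the path at B3LYP-D3(BJ)/def2-SVP in the gas phase that comes to 25.2 kcal/mol. The single point on the basis set of the optimisation has a reaction energy in electronic energy between the minima at the two ends of the path at B3LYP/def2-SVP//B3LYP-D3(BJ)/def2-SVP in the gas phase that comes to 26.0 kcal/mol. The next single point has a reaction energy in electronic energy between the minima at the two ends of the path at M06-2X/def2-TZVP//B3LYP-D3(BJ)/def2-SVP in the gas phase that comes to 23.1 kcal/mol. The remaining one has a reaction energy in electronic energy between the minima at the two ends of the path at ωB97M-V/def2-TZVP//B3LYP-D3(BJ)/def2-SVP in the gas phase that comes to 23.9 kcal/mol.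

How far does each barrier stand from the one at the level of the geometry? The dispersion term comes up for the single point on the same basis set. At B3LYP-D3(BJ)/def2-SVP, in electronic energy, the D3(BJ) dispersion term moves the barrier, counted from the minimum at the reactant end of the path, by 0.9 kcal/mol, which counts as about the same. The next single point has a shift of its own: in electronic energy in the gas phase, the change from B3LYP-D3(BJ)/def2-SVP to M06-2X/def2-TZVP//B3LYP-D3(BJ)/def2-SVP raises the barrier, counted from the minimum at the reactant end of the path, by 5.8 kcal/mol. The remaining single point has one too: in electronic energy in the gas phase, the change from B3LYP-D3(BJ)/def2-SVP to ωB97M-V/def2-TZVP//B3LYP-D3(BJ)/def2-SVP raises the barrier, counted from the minimum at the reactant end of the path, by 4.3 kcal/mol.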